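The forecaster had the drawn structures of `NC(=O)CC1(N)CC1` and `C=C(N)CCC(N)=O`, the list of bonds that change, the level and the medium. It had no geometry of the saddle point, no energy and no bond order.

What do the structures say? In the reactant `N[C:1](=O)[CH2:5][C:6]1(N)C[CH2:7]1` the amide carbon C1 hangs on the methylene C5, and C5 is attached to C6, a ring carbon that also bears an amino group. C6 and C7 are neighbours in a three-membered ring. In the product `N[C:1](=O)[CH2:7]C[C:6](N)=[CH2:5]` the ring is gone. C7-C1 forms, C6-C7 breaks and C5-C1 breaks, while C6-C5 rises to a double bond. The amide group has moved from one carbon to another, and a chain stands where the ring was.

How high did the barrier look from there? The forecaster reasoned that a shift of this kind across a small ring has no easy orbital pathway. It thought that the amino nitrogen could support positive character growing on C6, and that C7 would carry negative character toward C1. The forecaster judged that the gas phase would give no support to such a separation of charge, and that three bonds reorganising at once should be costly.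

Where would the saddle point lie, and with which lengths? The forecaster expected a product more stable than the reactant, so that the transition state should not lie late; its guess was central. It expected C5-C1 to be stretched appreciably beyond a normal single bond. The forecaster thought that the new C7-C1 contact would be longer still, since bond formation should lag cleavage slightly at a carbonyl carbon.

Now the geometry. The reacting atoms form a ring of four atoms at the saddle point, and the optimised structure carries a single imaginary frequency of 570i cm-1. The new bond appears there as C7-C1 at 2.03 Å at the transition state. The forecast of 2.20 Å for C7-C1 is 0.17 Å longer than the calculated value.

What of the bond that ties the amide carbon to its old partner? The path starts with C5-C1 at 1.53 Å at the reactant end of the path, and the saddle point has C5-C1 at 1.58 Å at the transition state. On that distance, the forecast of 2.05 Å for C5-C1 is 0.47 Å longer than the calculated value.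

How far have the bonds come? A word on definitions: the bond orders are of Wiberg's kind, in the IAO basis and the charges are IAO charges, at B3LYP-D3(BJ)/def2-SVP. By that count C7-C1 has covered 53% of the way to its product bond order at the transition state, C6-C7 has covered 80% of the way to its product bond order and C5-C1 has covered 10% of the way to its product bond order. The guess that bond formation would lag cleavage at the carbonyl carbon does not hold: C7-C1 is ahead of C5-C1. In the calculation the three forming and breaking bonds have made 48% of their change in bond order on average. As to the place of the saddle point on the path, the blind forecast that the transition state would be central holds: the saddle point is central.

What remains is the height. For the energies, the level is ωB97M-V/def2-TZVP//B3LYP-D3(BJ)/def2-SVP in the gas phase and the energies are given in electronic energy, unless something else is named; a barrier is counted from the minimum at the reactant end of the path. The climb from the reactant comes out as a barrier of 62.3 kcal/mol in electronic energy above the minimum at the reactant end of the path at ωB97M-V/def2-TZVP//B3LYP-D3(BJ)/def2-SVP in the gas phase. The blind forecast of 52.0 kcal/mol for the barrier in electronic energy above the minimum at the reactant end of the path at ωB97M-V/def2-TZVP//B3LYP-D3(BJ)/def2-SVP in the gas phase lies 10.3 kcal/mol under the calculated value.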